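`CCC(=O)c1cccc[c:2]1[O:9][C:8](C)=[S:7]`

Look at the left-hand structure with me. The ring carbon C2 carries O9, and O9 carries C8. C8 bears a methyl group and a double bond to S7. The ring carbon beside C2 carries a ketone with an ethyl group on its carbonyl carbon. What does the drawing ask of these atoms? Here is the whole step: `CCC(=O)c1cccc[c:2]1[O:9][C:8](C)=[S:7]>>CCC(=O)c1cccc[c:2]1[S:7][C:8](C)=[O:9]`.

Set the two sides against each other and you can name the changes. C2-S7 forms and C2-O9 breaks. O9-C8 rises to a double bond and C8-S7 drops to a single bond. The ketone and the methyl group are drawn alike on both sides.

As drawn, from left to right, this step is a 1,3 shift of an aryl group from oxygen to sulfur in O-aryl thiono compounds.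

The saddle point of this step and the minima on both sides were optimised at B3LYP-D3(BJ)/def2-SVP in gas phase. Every other level you meet today is a single point on those structures. So what are your questions? How high is the barrier at each level? How far does the number differ from level to level? And where does the product lie against the reactant? Unless something else is named, barriers are counted from the reactant at its lowest located minimum and given in electronic energy, in the gas phase, at B3LYP-D3(BJ)/def2-SVP.

Take the shifts before any barrier. Begin with the level that keeps the basis set of the geometry's own level. Going from B3LYP-D3(BJ)/def2-SVP to B3LYP/def2-SVP//B3LYP-D3(BJ)/def2-SVP, in electronic energy in the gas phase, moves the barrier, counted from the reactant at its lowest located minimum, by 0.2 kcal/mol: the two values count as about the same. Now keep the name of the functional and take another basis set. Going from B3LYP-D3(BJ)/def2-SVP to B3LYP/6-31G(d)//B3LYP-D3(BJ)/def2-SVP, in electronic energy in the gas phase, moves the barrier, counted from the reactant at its lowest located minimum, by 0.2 kcal/mol: the two values count as about the same (this shift includes the effect of dropping the dispersion correction). What happens if that basis set stays and another functional comes in? Going from B3LYP-D3(BJ)/def2-SVP to M06-2X/6-31G(d)//B3LYP-D3(BJ)/def2-SVP, in electronic energy in the gas phase, raises the barrier, counted from the reactant at its lowest located minimum, by 4.8 kcal/mol.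

Now for the barriers themselves, in the same order, beginning with the level of the geometry. The step faces a 40.3 kcal/mol barrier in electronic energy above the reactant at its lowest located minimum at B3LYP-D3(BJ)/def2-SVP in the gas phase. Then comes a 40.5 kcal/mol barrier in electronic energy above the reactant at its lowest located minimum at B3LYP/def2-SVP//B3LYP-D3(BJ)/def2-SVP in the gas phase. After that you have a 40.1 kcal/mol barrier in electronic energy above the reactant at its lowest located minimum at B3LYP/6-31G(d)//B3LYP-D3(BJ)/def2-SVP in the gas phase. The fourth level brings a 45.1 kcal/mol barrier in electronic energy above the reactant at its lowest located minimum at M06-2X/6-31G(d)//B3LYP-D3(BJ)/def2-SVP in the gas phase.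

And the other end of the path, with the carbonyl group at C8 and the new bond at sulfur? Here you read a reaction energy that comes to -9.5 kcal/mol in electronic energy between the reactant and the product, each at its lowest located minimum at B3LYP-D3(BJ)/def2-SVP in the gas phase. Then comes a reaction energy that comes to -8.6 kcal/mol in electronic energy between the reactant and the product, each at its lowest located minimum at B3LYP/def2-SVP//B3LYP-D3(BJ)/def2-SVP in the gas phase. After that you have a reaction energy that comes to -8.0 kcal/mol in electronic energy between the reactant and the product, each at its lowest located minimum at B3LYP/6-31G(d)//B3LYP-D3(BJ)/def2-SVP in the gas phase. The fourth level brings a reaction energy that comes to -7.5 kcal/mol in electronic energy between the reactant and the product, each at its lowest located minimum at M06-2X/6-31G(d)//B3LYP-D3(BJ)/def2-SVP in the gas phase.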